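Let me begin with what the forecaster had in front of it. It could see the structures, the bonds that change, the level, the medium and the question. It could see no number from the calculation. I start from the same place, with the reaction as drawn: `CC(=O)O[C:3]1=[CH:2][CH2:6]N(C)[CH2:8]1>>CC(=O)O[c:3]1[cH:2][cH:6]n(C)[cH:8]1.[H][H]`.

As drawn, from left to right, this step is a loss of dihydrogen from a five-membered ring (a 1,4-elimination across the ring).

I read the left side. The ring has five members. C3 is double-bonded to C2 and carries the ester group. C2 is bonded to C6, and C6 carries H6. C8 is bonded to C3 and carries H8. Both C6 and C8 are bonded to the nitrogen, which also bears a methyl group. Now the right side. H6-C6 breaks. C8-H8 breaks. H6-H8 forms. C6-C2 and C3-C8 gain double-bond character, and C2-C3 drops to a single bond. The ring that comes out is a pyrrole, with the ester group still on C3.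

Now the forecast. The forecaster reasoned that the step should be costly, since two carbon-hydrogen bonds go and only one new bond comes. It thought the aromatic ring would supply the driving force. It expected that gain to be only partly felt at the transition state. It thought the ring nitrogen would help a little. It expected the ester group to be a spectator that should raise the barrier only mildly. The forecaster guessed a figure for the barrier from these points. It expected both carbon-hydrogen bonds to be clearly stretched at the transition state. It thought the H6-H8 contact would be nearly formed there. It expected that contact to stay somewhat longer than in free dihydrogen. The forecaster reasoned that the two departing hydrogens would still be clearly attached. It expected a central transition state, with bond breaking and bond making roughly balanced.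

I commit to an order of questions: energy, then lengths, then bond orders. How high is the climb? Energies are given in free energy (low modes after Grimme, 1 atm) at PBE0-D3(BJ)/def2-TZVP//B3LYP-D3(BJ)/def2-SVP in the gas phase, unless something else is named, and a barrier is counted from the reactant at its lowest located minimum. The balance of the whole step is a reaction energy of -6.3 kcal/mol in free energy (low modes after Grimme, 1 atm) between the separate, relaxed molecules of the two sides at PBE0-D3(BJ)/def2-TZVP//B3LYP-D3(BJ)/def2-SVP in the gas phase. The climb itself is a barrier in free energy (low modes after Grimme, 1 atm) above the reactant at its lowest located minimum at PBE0-D3(BJ)/def2-TZVP//B3LYP-D3(BJ)/def2-SVP in the gas phase that comes to 42.6 kcal/mol. The blind forecast of 45.0 kcal/mol for the barrier in free energy (low modes after Grimme, 1 atm) above the reactant at its lowest located minimum at PBE0-D3(BJ)/def2-TZVP//B3LYP-D3(BJ)/def2-SVP in the gas phase lies 2.4 kcal/mol over the calculated value.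

What does the path look like? The path runs in one stage.

I take the new bond now. The calculation has H6-H8 at 0.76 Å at the product end of the path, and the optimised saddle point has H6-H8 at 1.12 Å at the transition state. The forecast of 0.98 Å for H6-H8 is 0.14 Å shorter than the calculated value.

The departing H8 is my next stop. The reactant end of the path has C8-H8 at 1.11 Å at the reactant end of the path, and the saddle point has C8-H8 at 1.50 Å at the transition state. The forecast of 1.50 Å for C8-H8 is exactly the calculated value and counts as a hit.

What about the other carbon? The computed reactant has H6-C6 at 1.12 Å at the reactant end of the path. H6-C6 at the transition state, 1.50 Å, and C8-H8, 1.50 Å, are about the same.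

Lengths are done, so I move to the electrons. By bond order is meant the Wiberg bond order in the IAO basis, by charge the IAO charge, at B3LYP-D3(BJ)/def2-SVP. At the saddle point I find H6-C6 with a bond order of 0.48 at the transition state and C8-H8 with a bond order of 0.48. Beside these stands H6-H8 with a bond order of 0.40. The ring carbons carry C6-C2 with a bond order of 1.21, C3-C8 with a bond order of 1.17 and C2-C3 with a bond order of 1.59.

Where does the charge on the two hydrogens stand? The reactant has H6 with a charge of 0.10 e at the reactant end of the path and H8 with a charge of 0.12 e. The saddle point has H6 with a charge of -0.03 e at the transition state and H8 with a charge of -0.02 e.

Last question: how far has each bond come? H6-C6 has made 48% of its change in bond order. C8-H8 has made 48% of its change in bond order. H6-H8 has made 39% of its change in bond order. Along the path C8-H8 and H6-C6 change together. On average the three forming and breaking bonds stand at 45% of their change in bond order at the transition state, and the step has a synchronicity of 0.94 at the transition state. The blind forecast that the transition state would be central holds: the saddle point is central.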